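Which bonds have to be made and broken here, and between which labelled atoms? Read them off this reaction: `C/C(c1ccccn1)=[C:5]1\[CH2:9][C:2](=O)[O:3]1>>CC(c1ccccn1)=[C:5]=[CH2:9].O=[C:2]=[O:3]`. As drawn, from left to right, this step is a loss of carbon dioxide from a 4-alkylidene beta-lactone to an allene. On the left you have one molecule, built around a four-membered ring of three carbons and one oxygen. C2 is its carbonyl carbon, bonded to the carbonyl oxygen, to the ring oxygen O3 and to the methylene carbon C9. C5, the remaining ring atom, is bonded to C9 and O3, and it has a double bond out of the ring to a carbon bearing a methyl group and a pyridine ring, attached through the ring carbon beside the nitrogen. What has to go? C9-C2 breaks, and O3-C5 breaks. What is new on the right? You find no pair of atoms joined there that stood apart on the left; instead, C9-C5 rises to a double bond, and C2-O3 rises to a double bond. The right side holds two molecules. One is the allene, with C5 as its central carbon, C9 as its methylene end and the carbon with the methyl group and pyridine ring at the other end. The other is carbon dioxide, in which C2 carries O3 and its original carbonyl oxygen. The energies are electronic, in the gas phase; one set of geometries, optimised at B3LYP-D3(BJ)/def2-SVP, serves both levels; a reaction energy is the difference between the separate, relaxed molecules of the two sides. For this step the calculation gives a reaction energy of -2.0 kcal/mol at B3LYP/def2-SVP and of 1.3 kcal/mol at B3LYP-D3(BJ)/def2-SVP: a shift of +3.3 kcal/mol; so the reaction energy changes sign with the level. Over 60 counted steps of this class, the shift has a median of +3.3 kcal/mol, eight of ten from +2.9 kcal/mol to +4.5 kcal/mol; this step is among those counted and lies inside that span. On a further step of the class, its reaction energy at B3LYP/def2-SVP plus 3.3 kcal/mol stands for the one at B3LYP-D3(BJ)/def2-SVP, allowing 1.2 kcal/mol, as far as that span reaches from the median; it is the shift's spread that the margin measures: how near either level comes to the true value is another matter. Worked on this step, -2.0 kcal/mol plus 3.3 kcal/mol makes 1.3 kcal/mol: the value at B3LYP-D3(BJ)/def2-SVP, to the tenth.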